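`COC(=O)Oc1ccccc1[C:9]1=[CH:4][C:3](=[O:2])[C:6](=[O:7])[O:8]1`

The reactant is built around a five-membered ring that holds one oxygen atom and two adjacent carbonyl groups. C6 carries O7 and sits between the ring oxygen O8 and C3. C3 carries O2 and is joined to C4, the one ring carbon with a hydrogen. C4 is double-bonded to C9, and C9 closes the ring at O8. C9 also bears a benzene ring, and the ring carbon next to that attachment carries a methyl carbonate group. Drawn out, the step is `COC(=O)Oc1ccccc1[C:9]1=[CH:4][C:3](=[O:2])[C:6](=[O:7])[O:8]1>>COC(=O)Oc1ccccc1[C:9]([CH:4]=[C:3]=[O:2])=[O:8].[C-:6]#[O+:7]`.

As drawn, from left to right, this step is a loss of carbon monoxide from a furan-2,3-dione to an alpha-oxoketene.

Two bonds break, O8-C6 and C6-C3, and C6 leaves with O7. In the drawn products, O8-C9 rises to a double bond, C3-C4 rises to a double bond, C6-O7 rises to a triple bond and C4-C9 drops to a single bond.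

What should one expect from these structures? The forecaster reasoned that O8-C6 would be the weaker and the more polar of the two breaking bonds. It expected O8-C6 to run ahead of C6-C3. It also expected C6-C3 to go through the same transition state in a single stage. The forecaster reasoned that the step would cost energy because a stable ring would be traded for two fragments. It expected a central transition state on those grounds. The forecaster assumed that the ring would lose carbon monoxide under moderate heating, and it judged that a figure for the barrier could be set from this.

Now to the path. Unless something else is named, an energy here is an electronic energy at B3LYP-D3(BJ)/def2-SVP in the gas phase, and a barrier is counted from the minimum at the reactant end of the path. As for the bonds, the bond orders are of Wiberg's kind, in the IAO basis and the charges are IAO charges. Look at C6 and its neighbours O8 and C3. 1% into the stretch of the path in which the bonds change, the electronic energy at B3LYP-D3(BJ)/def2-SVP in the gas phase stands at 5.0 kcal/mol above the minimum at the reactant end of the path; O8-C6 is 1.45 Å long (bond order 0.90), C6-C3 is 1.62 Å long (0.83).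

How many stages does the path have? The blind forecast that the path would run in one stage holds: the path has a single stage.

Where does the transition state lie? The transition state lies at 47% of the stretch of the path in which the bonds change. Look again at the bonds from C6 to O8 and C3. 47% into the stretch of the path in which the bonds change, the electronic energy at B3LYP-D3(BJ)/def2-SVP in the gas phase stands at 28.4 kcal/mol above the minimum at the reactant end of the path; O8-C6 is 2.05 Å long (bond order 0.26), C6-C3 is 2.08 Å long (0.36). The blind forecast that the transition state would be central does not hold: the two breaking bonds have made 66% of their change in bond order at the transition state, on average: by that measure (under 40% early, over 60% late) it is late; where it lies on the way, in per cent of the stretch, is another measure.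

Do O8-C6 and C6-C3 change together or one after the other? The blind forecast that O8-C6 would change before C6-C3 along the path has the numbers leaning in its favour: they put O8-C6 ahead at the transition state, though not by enough on every measure for a firm call.

How high is the barrier? The calculation gives a barrier in electronic energy above the minimum at the reactant end of the path at ωB97M-V/def2-TZVP//B3LYP-D3(BJ)/def2-SVP in the gas phase that comes to 27.6 kcal/mol. The path itself has a barrier in electronic energy above the minimum at the reactant end of the path at B3LYP-D3(BJ)/def2-SVP in the gas phase that comes to 28.4 kcal/mol. The blind forecast of 31.0 kcal/mol for the barrier in electronic energy above the minimum at the reactant end of the path at B3LYP-D3(BJ)/def2-SVP in the gas phase lies 2.6 kcal/mol over the calculated value.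

Finally, at 47% of the stretch of the path in which the bonds change the path is not yet at its end: the energy there lies 9.9 kcal/mol above the minimum at the product end of the path. The step as a whole carries a reaction energy of 18.5 kcal/mol in electronic energy between the minima at the two ends of the path at B3LYP-D3(BJ)/def2-SVP in the gas phase.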